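Both reactants are five-membered rings of four carbons and one oxygen, and they differ in one group. The 4-methoxyphenyl member is drawn as `COc1ccc([C:2]2=[C:1](C#N)[C:7](=[O:3])[C:9](=[O:8])[O:6]2)cc1>>COc1ccc([C:2]([C:1](C#N)=[C:7]=[O:3])=[O:6])cc1.[C-:9]#[O+:8]`, and the propyl member as `CCC[C:2]1=[C:1](C#N)[C:7](=[O:3])[C:9](=[O:8])[O:6]1>>CCC[C:2]([C:1](C#N)=[C:7]=[O:3])=[O:6].[C-:9]#[O+:8]`. In each ring O6 joins C2 to C9, C9 carries the carbonyl oxygen O8, C7 carries the carbonyl oxygen O3, and C1 carries the cyano group and stands between C2 and C7.

Two bonds break: O6-C9 and C9-C7. C9 leaves with O8 as carbon monoxide, and C9-O8 rises from a double to a triple bond. O6 stays on C2 as a ketone oxygen, and C7 ends up doubly bonded to both C1 and O3. The varied group sits on C2, next to O6 and C1. C2 keeps all its neighbours as drawn: O6-C2 rises to a double bond, and C1-C2 drops to a single bond.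

What should a group on C2 do to this step? The forecaster pictured O6 pushing lone-pair density toward C2 as the leaving carbonyl carbon pulled electron density away. It reasoned that C2 would pass through a stage with partial positive character. The forecaster expected the 4-methoxyphenyl ring to spread that charge over the ring and onto the methoxy oxygen. It thought that a propyl chain could offer much weaker help. The forecaster also argued that conjugation in the reactant would offset some of the gain. The forecaster concluded that the 4-methoxyphenyl member would have the lower barrier, and it guessed a figure for the gap.

Unless something else is named, an energy here is an electronic energy at ωB97M-V/def2-TZVP on geometries from B3LYP-D3(BJ)/def2-SVP in the gas phase, and a barrier is counted from the reactant at its lowest located minimum. The blind forecast that the 4-methoxyphenyl member would have the lower barrier does not hold: the barrier in electronic energy above the reactant at its lowest located minimum at ωB97M-V/def2-TZVP//B3LYP-D3(BJ)/def2-SVP in the gas phase for the propyl member, 27.0 kcal/mol, is lower than that for the 4-methoxyphenyl member, 30.5 kcal/mol. On the size of the difference, the blind forecast of 2.0 kcal/mol for the gap by which the 4-methoxyphenyl member would lie below the other, both barriers taken in electronic energy above the reactant at its lowest located minimum at ωB97M-V/def2-TZVP//B3LYP-D3(BJ)/def2-SVP in the gas phase, came out 5.5 kcal/mol too large. Stated as one figure in the calculation, the barrier in electronic energy above the reactant at its lowest located minimum at ωB97M-V/def2-TZVP//B3LYP-D3(BJ)/def2-SVP in the gas phase of the 4-methoxyphenyl member lies 3.5 kcal/mol above that of the propyl member.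

The next question is what each transition state looks like. Each member has O6-C9, the bond on the atom beside C2, and C9-C7, the bond on the far side of the departing carbon. How long is each at the saddle point, and how far has each changed? Bond orders are Wiberg bond orders in the IAO basis, at B3LYP-D3(BJ)/def2-SVP. Set side by side, the two members are about the same in the O6-C9 distance, the C9-C7 distance, the share of its change in bond order that O6-C9 has made and the share of its change in bond order that C9-C7 has made, all at the transition state. On the place of the saddle point along the path, the transition state is late in both members.

What remains is the end of the step, with carbon monoxide gone and the new ketone in place. At that end of the path, the reaction energy in electronic energy between the separate, relaxed molecules of the two sides at ωB97M-V/def2-TZVP//B3LYP-D3(BJ)/def2-SVP in the gas phase for the 4-methoxyphenyl member, 18.6 kcal/mol, is higher than that for the propyl member, 15.4 kcal/mol.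

One more pair of barriers comes from the method that built the geometries. In that pair, the barrier in electronic energy above the reactant at its lowest located minimum at B3LYP-D3(BJ)/def2-SVP in the gas phase for the propyl member, 28.5 kcal/mol, is lower than that for the 4-methoxyphenyl member, 34.2 kcal/mol.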